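In the dipole `CC(=O)[C:7]#[N+:5][O-:2]` an acetyl group sits on C7, the carbon end of the linear unit made of C7, N5 and O2, and O2 carries the formal negative charge. In the alkene `O=[N+]([O-])[CH:3]=[CH2:8]` the nitro group sits on C3, while C8 is a plain methylene end. The product `CC(=O)[C:7]1=[N:5][O:2][C@H:3]([N+](=O)[O-])[CH2:8]1` is a ring of five atoms in which the nitro-bearing C3 stands next to O2. Two bonds form, C7-C8 and O2-C3. The bond C8-C3 drops to a single bond.

From the structures the forecaster reasoned that both partners carry groups that pull electrons away. It reasoned that the orbital match of such a pair is not ideal. The barrier should then stand somewhat above that of the plain parent pair of the same type. For the reaction energy the forecaster expected a strongly negative value, because two pi bonds would be traded for two sigma bonds. The forecaster thought that the acetyl group next to the new double bond between C7 and N5 adds further stabilisation.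

A convention comes before any number: energies are given in electronic energy at ωB97M-V/def2-TZVP//B3LYP-D3(BJ)/def2-SVP in the gas phase, unless something else is named, and a barrier is counted from the separated molecules. For this saddle point, whose reacting atoms form a ring of five atoms, the calculation finds a barrier in electronic energy above the separated molecules at ωB97M-V/def2-TZVP//B3LYP-D3(BJ)/def2-SVP in the gas phase that comes to 8.2 kcal/mol. As to the height of the climb, the blind forecast of 14.0 kcal/mol for the barrier in electronic energy above the separated molecules at ωB97M-V/def2-TZVP//B3LYP-D3(BJ)/def2-SVP in the gas phase lies 5.8 kcal/mol over the calculated value. The product side closes with a reaction energy in electronic energy between the separate, relaxed molecules of the two sides at ωB97M-V/def2-TZVP//B3LYP-D3(BJ)/def2-SVP in the gas phase that comes to -54.7 kcal/mol. The blind forecast of -46.0 kcal/mol for the reaction energy in electronic energy between the separate, relaxed molecules of the two sides at ωB97M-V/def2-TZVP//B3LYP-D3(BJ)/def2-SVP in the gas phase lies 8.7 kcal/mol over the calculated value.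

The same saddle point can be quoted in other kinds of energy. With the vibrational ground level included, going from electronic energy to electronic energy with zero-point energy at B3LYP-D3(BJ)/def2-SVP in the gas phase moves the barrier, counted from the separated molecules, by 0.8 kcal/mol, which counts as about the same. Going from electronic energy to enthalpy at B3LYP-D3(BJ)/def2-SVP in the gas phase moves the barrier, counted from the separated molecules, by 0.3 kcal/mol, which counts as about the same. The free energy of activation is the difference in free energy between the transition state and the chosen starting point, with thermal and entropic terms included at a stated temperature and standard state. On that scale, going from electronic energy to free energy (harmonic, 1 atm) at B3LYP-D3(BJ)/def2-SVP in the gas phase raises the barrier, counted from the separated molecules, by 13.2 kcal/mol. With the low modes treated after Grimme, going from electronic energy to free energy (low modes after Grimme, 1 atm) at B3LYP-D3(BJ)/def2-SVP in the gas phase raises the barrier, counted from the separated molecules, by 13.9 kcal/mol. A change of the standard state leaves a barrier in free energy (harmonic, 1 M) above the separated molecules at ωB97M-V/def2-TZVP//B3LYP-D3(BJ)/def2-SVP in the gas phase that comes to 19.5 kcal/mol.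

The remaining question is where the count begins. The two molecules form a complex, and counting from it yields a barrier in electronic energy above the complex of the two partners at ωB97M-V/def2-TZVP//B3LYP-D3(BJ)/def2-SVP in the gas phase that comes to 14.4 kcal/mol. At the level of the geometry optimisation, counted from the complex of the two partners the barrier in electronic energy at B3LYP-D3(BJ)/def2-SVP in the gas phase is 8.4 kcal/mol higher than counted from the separated molecules. The depth of the complex is no sharp number here: in a double-zeta basis close partners borrow each other's basis functions, and that lowers both the complex and the transition state by a few kcal/mol against the separated molecules.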